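`C[SiH:5](C)[CH2:4][C:6](c1ccccc1)=[O:2]>>C[SiH:5](C)[O:2][C:6](c1ccccc1)=[CH2:4]`

`C[SiH:5](C)[CH2:4][C:6](c1ccc(F)cc1)=[O:2]>>C[SiH:5](C)[O:2][C:6](c1ccc(F)cc1)=[CH2:4]`

Each of the two reactions drawn here, read from left to right, is a 1,3-shift of a silyl group from carbon to oxygen.

The one change between the two drawings is a single atom on the benzene ring: the hydrogen member has hydrogen at the para position, and the fluoro member has fluorine there. Para here means the ring carbon opposite the one joined to C6. The fluorine stands on no atom whose bonds change and next to none; the ring lies between it and C6. Each starting material is an aryl ketone. Its carbonyl carbon C6 is double-bonded to O2 and carries the ring. On the other side of C6 sits the methylene carbon C4, which carries a dimethylsilyl group: Si5 with two methyl groups and one hydrogen on it. In both members the new bond Si5-O2 forms and Si5-C4 breaks. C4-C6 rises to a double bond and C6-O2 drops to a single bond. The methyl groups and the hydrogen stay on Si5. Each product is a silyl enol ether: C4 is now a terminal methylene, double-bonded to C6, which holds the ring and O2, and O2 carries the dimethylsilyl group. The hydrogen member gives the phenyl compound, and the fluoro member gives its para-fluorophenyl counterpart.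

No structure is optimised anew for either level: the geometries are those of B3LYP-D3(BJ)/def2-SVP; for either member a barrier is the height above the reactant at its lowest located minimum; a gap is called only where it is larger than 1.0 kcal/mol; all barriers here are electronic energies in the gas phase.

The barriers at B3LYP-D3(BJ)/def2-SVP are 31.9 kcal/mol for the hydrogen member and 33.1 kcal/mol for the fluoro member; the hydrogen member's is the lower by 1.2 kcal/mol.

At ωB97M-V/def2-TZVP the calculation gives 28.1 kcal/mol for the hydrogen member and 29.5 kcal/mol for the fluoro member, a gap of 1.4 kcal/mol with the hydrogen member as the lower.

The barriers move by -3.8 kcal/mol for the hydrogen member and by -3.6 kcal/mol for the fluoro member between B3LYP-D3(BJ)/def2-SVP and ωB97M-V/def2-TZVP; with its sign, as the fluoro member's barrier less the hydrogen member's, the gap reads +1.2 kcal/mol and then +1.4 kcal/mol: a move of 0.2 kcal/mol.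

Taking the counted pairs of the class together, 196 pairs of 185 reactions, the sizes of the moves have these medians: 3.4 kcal/mol for a barrier, 0.4 kcal/mol for a gap; for eight of ten gaps the move is 0.8 kcal/mol or less; the order that is called at B3LYP-D3(BJ)/def2-SVP, in 127 pairs, stands at ωB97M-V/def2-TZVP in 117, is turned round in none and is too close to call in 10; the count takes in this pair too.

As for a further pair of this class, the estimate of the gap at ωB97M-V/def2-TZVP is the gap at B3LYP-D3(BJ)/def2-SVP, to within 0.8 kcal/mol in eight cases of ten; against a gap's 0.4 kcal/mol, a barrier's own median move is 3.4 kcal/mol: twice as much or more; these numbers are on the change of level alone, not on how true either level is.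

Worked on this pair: a move of 0.2 kcal/mol, within the allowance of 0.8 kcal/mol; and the order stands: the lower barrier is the hydrogen member's at B3LYP-D3(BJ)/def2-SVP and at ωB97M-V/def2-TZVP.

How often such an estimate holds was counted on some computed cases of the class; for further cases it may hold less often.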